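`C/[CH:8]=[CH:9]\[CH:6](O)[OH:2]`

Ring of the reacting atoms at the saddle point, noted for later: four atoms, O2, C6, C9 and C8. The step as drawn: `C/[CH:8]=[CH:9]\[CH:6](O)[OH:2]>>C[C@H:8]([OH:2])/[CH:9]=[CH:6]/O`. The steps classed with this one are steps that start from one molecule, taken from two public data sets and computed anew; they share one pattern of bonds with it: a carbon-oxygen bond forms, a carbon-oxygen bond breaks, a carbon-carbon single bond becomes a double bond and a carbon-carbon double bond becomes a single bond. Of a structure only the changing bonds, and which of them have an atom in common, decide on membership; 10 non-hydrogen atoms is the largest member's size.

The reactant is a four-carbon chain with a methyl group at one end and a geminal diol at the other. C6 is the diol carbon: it bears two hydroxyl groups, one hydrogen and C9. O2 is the oxygen of one of those hydroxyl groups; the other oxygen carries no label. C9 bears one hydrogen and is double-bonded to C8. C8 bears one hydrogen and the methyl group. That double bond is drawn cis, with the methyl group and C6 on the same side.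

Now the bond changes, read straight off the two drawings. C8-O2 forms and C6-O2 breaks, which puts the O2 hydroxyl group on the other end of the three-carbon stretch C6, C9, C8. C9-C8 drops to a single bond. C6-C9 rises to a double bond, drawn trans.

New in the product: C8 is a stereocentre bearing the O2 hydroxyl group, a secondary alcohol carbon, and C6 bears one hydroxyl group and one hydrogen as the oxygen-bearing carbon of an enol.

In this class one molecule passes through the saddle point; its barriers here are measured from the minimum at the reactant end of the path, at B3LYP-D3(BJ)/def2-SVP, on that level's own geometries and harmonic frequencies, the gas ideal at 1 atm, 298.15 K. Three terms lead from the electronic barrier to the free energy of activation: zero-point energy, thermal enthalpy, and minus the temperature times the entropy, each as a change. This step has an electronic barrier of 63.6 kcal/mol; in free energy it stands at 62.4 kcal/mol: a correction of -1.2 kcal/mol. -2.2 kcal/mol is the median correction over 284 of the class's steps, and -3.3 kcal/mol to -0.7 kcal/mol holds four in five of them; the step told here lies inside that range. With 2.2 kcal/mol taken off, the electronic barrier met the barrier in free energy within 1.5 kcal/mol in at least four of five counted steps; the same serves for a further step of the class. Here: 61.4 kcal/mol with the median correction, 62.4 kcal/mol by the calculation: 1.0 kcal/mol apart, inside the margin.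

How often such an estimate holds was counted on some computed cases of the class; for further cases it may hold less often.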